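Student: If I know the barriers of a whole class of rearrangements, can I simply borrow the class's median for my own molecule?

Tutor: That is the question of how far a class's median can stand in for one of its members, and we can test it on your molecule. Begin with the drawings. The reactant is `CC(=O)[CH2:6][C:4]#[N:9]`, and the product is `CC(=O)[CH2:6][N+:9]#[C-:4]`. Read the labels. In the reactant, the methylene carbon C6 is bonded to the cyano carbon C4, and C4 carries the triple bond to N9. In the product, C6 is bonded to N9, and C4 is the terminal atom with a formal negative charge, while N9 has a formal positive charge. The acetyl part of the molecule is drawn the same on both sides. So two bonds change: C6-N9 forms, and C6-C4 breaks. The reacting atoms C6, C4 and N9 form a ring of three atoms at the transition state.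

Now, by what are reactions gathered on one card, and over which reactions are its numbers counted?

The members of the class share this much: C6-N9 forms, and C6-C4 breaks, from one reactant molecule, in the data set of Grambow, Pattanaik and Green, computed anew at B3LYP-D3(BJ)/def2-SVP. Nothing else is shared by rule. The numbers of the class are counted over 49 of the reactions of this class from the data set of Grambow, Pattanaik and Green that we have computed anew, drawn by lot, each with a path of our own that joins its two ends.

Before we trust such a card, we ask how close it comes when it is tested on its own reactions. For the energies that come now, the level is ωB97M-V/def2-TZVP//B3LYP-D3(BJ)/def2-SVP in the gas phase and the energies are given in electronic energy, unless something else is named; a barrier is counted from the minimum at the reactant end of the path. The test yields a mean absolute error of 6.3 kcal/mol for the card's own estimate of the barrier in electronic energy (the median of the other members), each member left out in turn. Counted another way, for 45% of the members the left-out estimate lies within two kcal/mol of the calculated barrier.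

With that in mind, where does the anchor lie? The card has a median barrier of the class of 58.4 kcal/mol in electronic energy above the minimum at the reactant end of the path. Toward the upper end of the spread stands a 90th-percentile barrier of the class of 62.9 kcal/mol.

What does the card then say for your molecule, if your molecule itself is kept out of the count? Here the class card's estimate of 58.4 kcal/mol for the barrier in electronic energy above the minimum at the reactant end of the path at ωB97M-V/def2-TZVP//B3LYP-D3(BJ)/def2-SVP in the gas phase, made without this reaction, came out exactly right.

That was an estimate and no calculation of your molecule, so now we turn to the molecule's own path. The calculation finds a barrier of 58.4 kcal/mol in electronic energy above the minimum at the reactant end of the path at ωB97M-V/def2-TZVP//B3LYP-D3(BJ)/def2-SVP in the gas phase. For the product at the other end, the result is a reaction energy of 20.8 kcal/mol in electronic energy between the minima at the two ends of the path at ωB97M-V/def2-TZVP//B3LYP-D3(BJ)/def2-SVP in the gas phase. As for the place of the saddle point on the path, this is a central transition state.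

The same game can be played with the geometry. How long is the breaking bond at the saddle points that the card counts? The card holds a median C6-C4 length of 1.80 Å at the transition states of the class, with a 10th-percentile C6-C4 length of 1.69 Å and a 90th-percentile C6-C4 length of 2.01 Å on either side. For your reaction, the class card's estimate of 1.80 Å for C6-C4 at the transition state, made without this reaction, came out exactly right. For the forming bond, the class card's estimate of 1.85 Å for C6-N9 at the transition state, made without this reaction, came out 0.04 Å too long. The optimised saddle point of your molecule itself has 1.81 Å for C6-N9 and 1.80 Å for C6-C4 at the transition state.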